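I start with what is drawn. The reactant is `C=[C:7](O/[C:9](C)=[CH:8]/N)[NH2:5]`. C7 carries three things: a terminal methylene group through a double bond, the amino nitrogen N5, and the ether oxygen. That oxygen leads on to C9. C9 carries a methyl group and is double-bonded to C8. C8 has one hydrogen and an amino group of its own. These are two alkene units joined through one oxygen, each with a nitrogen on it.

Now the product, `C=[C:7]1O[C@:9]1(C)[CH:8](N)[NH2:5]`. I compare atom by atom. C7 is now joined to C9. With the oxygen already bridging these two carbons, a ring of three atoms is drawn in the product. The methylene group stays on C7, outside that ring. N5 has left C7 and sits on C8, beside the amino group that was already there. C8 now bears two amino groups.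

I list the changes. C7-C9 forms. N5-C8 forms. C7-N5 breaks. C9-C8 drops to a single bond. I commit to that list and go on.

What shape does the saddle point take? The amino group has to pass from C7 to C8 while C7 reaches for C9. The atoms involved are C7, C9, C8 and N5. At the transition state the reacting atoms form a ring of four atoms.

Next question: how high is the barrier for this move, and how does the number read from one level to another? I need a convention before any energy. Here it is: what follows is electronic energy at B3LYP-D3(BJ)/def2-SVP in the gas phase wherever nothing else is named, with each barrier counted from the minimum at the reactant end of the path.

I take the geometry's own level as my reference point, where the climb comes out as a 76.5 kcal/mol barrier in electronic energy above the minimum at the reactant end of the path at B3LYP-D3(BJ)/def2-SVP in the gas phase. The product end of the path stands at a 19.4 kcal/mol reaction energy in electronic energy between the minima at the two ends of the path at B3LYP-D3(BJ)/def2-SVP in the gas phase.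

Now the other levels, as single points on the optimised structures. I take the one closest in name, and the calculation finds a 76.6 kcal/mol barrier in electronic energy above the minimum at the reactant end of the path at B3LYP/def2-SVP//B3LYP-D3(BJ)/def2-SVP in the gas phase. For the shift, set against B3LYP-D3(BJ)/def2-SVP, B3LYP/def2-SVP//B3LYP-D3(BJ)/def2-SVP moves the barrier, counted from the minimum at the reactant end of the path, by 0.0 kcal/mol, which counts as about the same, both in electronic energy in the gas phase. Its reaction energy is a 19.9 kcal/mol reaction energy in electronic energy between the minima at the two ends of the path at B3LYP/def2-SVP//B3LYP-D3(BJ)/def2-SVP in the gas phase.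

Then a different name altogether. I read a 75.4 kcal/mol barrier in electronic energy above the minimum at the reactant end of the path at M06-2X/def2-TZVP//B3LYP-D3(BJ)/def2-SVP in the gas phase. Set against B3LYP-D3(BJ)/def2-SVP, M06-2X/def2-TZVP//B3LYP-D3(BJ)/def2-SVP lowers the barrier, counted from the minimum at the reactant end of the path, by 1.1 kcal/mol, both in electronic energy in the gas phase. For the two ends of the path I note a 15.7 kcal/mol reaction energy in electronic energy between the minima at the two ends of the path at M06-2X/def2-TZVP//B3LYP-D3(BJ)/def2-SVP in the gas phase.

One level is left. Here the step has a 74.2 kcal/mol barrier in electronic energy above the minimum at the reactant end of the path at ωB97M-V/def2-TZVP//B3LYP-D3(BJ)/def2-SVP in the gas phase. The product end comes with a 14.8 kcal/mol reaction energy in electronic energy between the minima at the two ends of the path at ωB97M-V/def2-TZVP//B3LYP-D3(BJ)/def2-SVP in the gas phase. As for the shift, set against B3LYP-D3(BJ)/def2-SVP, ωB97M-V/def2-TZVP//B3LYP-D3(BJ)/def2-SVP lowers the barrier, counted from the minimum at the reactant end of the path, by 2.3 kcal/mol, both in electronic energy in the gas phase.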